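`C/[N:7]=[C:9](N)/[C:8](C)=[CH:1]/O`

What has to be known before a barrier can be trusted? To begin, which atoms take part. Four atoms carry the whole change: C1, C8, C9 and N7, and at the saddle point these reacting atoms form a ring of four. The open chain is `C/[N:7]=[C:9](N)/[C:8](C)=[CH:1]/O`. In it N7 bears a methyl group and is drawn with a double bond to C9. C9 carries an amino group and is linked to C8, which carries a methyl group. C8 is drawn with a double bond to C1, the carbon that holds the hydroxyl group. The product is `C[N:7]1[C:9](N)=[C:8](C)[C@@H:1]1O`.

Which bonds must change to get from one drawing to the other? C1-N7 forms, and that is the only new bond. C8-C1 drops to a single bond. C9-C8 rises to a double bond. C9-N7 drops to a single bond. No atom leaves and none arrives; the chain is an isomer of the closed product.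

The drawings say nothing about height. How high is the saddle point above the open chain, and where does the closed product lie relative to it? Before any such number, its convention has to be fixed: unless something else is named, an energy here is an electronic energy at B3LYP-D3(BJ)/def2-SVP in the gas phase, and a barrier is counted from the minimum at the reactant end of the path. The saddle point and the minima on either side of it were optimised at B3LYP-D3(BJ)/def2-SVP. For the climb, the calculation gives a barrier of 36.1 kcal/mol in electronic energy above the minimum at the reactant end of the path at B3LYP-D3(BJ)/def2-SVP in the gas phase. For the other end of the path, it gives a reaction energy of 18.5 kcal/mol in electronic energy between the minima at the two ends of the path at B3LYP-D3(BJ)/def2-SVP in the gas phase.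

A sceptic now asks how firmly these values are tied to the method that produced them. What happens when the same structures are handed to other levels as single points?

Take the closest relative of the starting method as the opening test. The calculation gives a barrier of 35.7 kcal/mol in electronic energy above the minimum at the reactant end of the path at B3LYP/def2-SVP//B3LYP-D3(BJ)/def2-SVP in the gas phase. Set against the starting value, going from B3LYP-D3(BJ)/def2-SVP to B3LYP/def2-SVP//B3LYP-D3(BJ)/def2-SVP, in electronic energy in the gas phase, moves the barrier, counted from the minimum at the reactant end of the path, by 0.4 kcal/mol, which counts as about the same. The product end comes out as a reaction energy of 17.9 kcal/mol in electronic energy between the minima at the two ends of the path at B3LYP/def2-SVP//B3LYP-D3(BJ)/def2-SVP in the gas phase.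

Next comes a different functional with a different basis set. Here the calculation gives a barrier of 38.7 kcal/mol in electronic energy above the minimum at the reactant end of the path at M06-2X/def2-TZVP//B3LYP-D3(BJ)/def2-SVP in the gas phase. By the calculation, going from B3LYP-D3(BJ)/def2-SVP to M06-2X/def2-TZVP//B3LYP-D3(BJ)/def2-SVP, in electronic energy in the gas phase, raises the barrier, counted from the minimum at the reactant end of the path, by 2.6 kcal/mol. For the product end it gives a reaction energy of 16.5 kcal/mol in electronic energy between the minima at the two ends of the path at M06-2X/def2-TZVP//B3LYP-D3(BJ)/def2-SVP in the gas phase.

One further functional remains, and the same two questions are put to it. How high is the saddle point, and where does the closed product end up? The calculation gives a barrier of 36.9 kcal/mol in electronic energy above the minimum at the reactant end of the path at ωB97M-V/def2-TZVP//B3LYP-D3(BJ)/def2-SVP in the gas phase. The product end comes out as a reaction energy of 15.5 kcal/mol in electronic energy between the minima at the two ends of the path at ωB97M-V/def2-TZVP//B3LYP-D3(BJ)/def2-SVP in the gas phase. As for the distance from the starting value, going from B3LYP-D3(BJ)/def2-SVP to ωB97M-V/def2-TZVP//B3LYP-D3(BJ)/def2-SVP, in electronic energy in the gas phase, moves the barrier, counted from the minimum at the reactant end of the path, by 0.8 kcal/mol, which counts as about the same.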